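`COCc1cccc([C:7]#[N+:9][S-:6])c1.C[CH:1]=[CH2:3]>>COCc1cccc([C:7]2=[N:9][S:6][CH2:3][C@H:1]2C)c1`

`CC(=O)Oc1cccc([C:7]#[N+:9][S-:6])c1.C[CH:1]=[CH2:3]>>CC(=O)Oc1cccc([C:7]2=[N:9][S:6][CH2:3][C@@H:1]2C)c1`

The two reactions shown share their class: either one, taken from left to right as drawn, is a 1,3-dipolar cycloaddition of a nitrile sulfide to an alkene.

One group tells the two reactions apart: the methoxymethyl member has a methoxymethyl group on its benzene ring, and the acetoxy member has an acetoxy group in that position. The methoxymethyl group is tied to the ring through its methylene carbon, the acetoxy group through its ester oxygen. Two molecules stand on the left-hand side of each reaction. One is the aryl nitrile sulfide: C7 is bonded to the benzene ring and triple-bonded to N9, N9 carries a formal plus charge and is bonded to S6, and S6 carries a formal minus charge. The other is propene, in which C1 bears the methyl group and is double-bonded to the end carbon C3. One molecule stands on the right-hand side of each reaction, with a five-membered ring of C7, N9, S6, C3 and C1. C7-C1 forms. S6-C3 forms. C7-N9 drops to a double bond, C1-C3 drops to a single bond, and the formal charges on N9 and S6 are gone. The changed group stands on none of these atoms and on no atom next to them. On the left-hand side, the ring carbon that bears it lies three bonds from C7, meta to the ring carbon attached to C7. On the right-hand side, it has the same place, with C7 now a member of the five-membered ring.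

Only the medium changes; the reaction energies stay electronic and at B3LYP-D3(BJ)/def2-SVP; a difference of 1.0 kcal/mol or less is too close to call; above that, the lower reaction energy is the more negative or less positive one; the same structures, those optimised in the gas phase, are used in both media; right-hand side less left-hand side, taken between the separate, relaxed molecules of the two sides: that is either member's reaction energy.

In the gas phase, -44.2 kcal/mol is computed as the reaction energy of the methoxymethyl member, -45.1 kcal/mol as that of the acetoxy member; neither is named as the lower, since 0.9 kcal/mol is too close to call.

For the reaction energy in a conductor-like polarizable continuum model of toluene the calculation returns -43.5 kcal/mol for the methoxymethyl member and -44.7 kcal/mol for the acetoxy member: a difference of 1.2 kcal/mol, and the acetoxy member lies lower.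

Run the acetoxy member's reaction forwards and the methoxymethyl member's backwards, on paper: the energy of that exchange is the acetoxy member's reaction energy less the methoxymethyl member's.

The shifts from the gas phase to the conductor-like model of toluene are +0.7 kcal/mol (the methoxymethyl member) and +0.4 kcal/mol (the acetoxy member); the difference reads -0.9 kcal/mol in the gas phase and -1.2 kcal/mol in the conductor-like model of toluene and so changes by 0.3 kcal/mol.

In this class, where 1,131 pairs of 621 reactions are counted, signs aside, the median is 1.4 kcal/mol for a reaction energy's shift and 0.4 kcal/mol for a difference's change, and 0.8 kcal/mol bounds the change in eight pairs out of ten; ranking is possible in the gas phase for 879 pairs: in the conductor-like model of toluene the ranking comes out the same in 854, opposite in 1, too close to call in 24; this pair is one of the pairs counted for the class.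

If a pair is a new one of this class, the difference in the conductor-like model of toluene can be put equal to the one in the gas phase, a rule that is off by 0.8 kcal/mol or less eight times out of ten; in 854 of the 879 ranked pairs the lower member stays the same; single reaction energies are shifted at least twice as much, 1.4 kcal/mol against 0.4 kcal/mol in the median; whether the continuum model is right in itself, these counts do not say.

In this pair the difference changes by 0.3 kcal/mol, within the rule's 0.8 kcal/mol; and a ranking is possible in the conductor-like model of toluene (the acetoxy member lower) but not in the gas phase.

How often such an estimate holds was counted on some computed cases of the class; for further cases it may hold less often.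

On the same geometries the more reliable ωB97M-V/def2-TZVP gives gas-phase reaction energies of -52.1 kcal/mol for the methoxymethyl member and -53.9 kcal/mol for the acetoxy member.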